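The bonds to be broken in `C[n:4]1[n:3][n:9][c:5](-c2ccccc2OC(F)(F)F)[n:6]1>>C[N-:4][N+:6]#[C:5]c1ccccc1OC(F)(F)F.[N:3]#[N:9]` are C5-N9 and N4-N3, and no bond between atoms previously unjoined is made. The reactant is a neutral five-membered ring of four nitrogens and one carbon, running N4, N3, N9, C5, N6 and closing back on N4. A methyl group stands on N4, whose ring neighbours are N3 and N6. C5, lying between N9 and N6, carries a phenyl ring, and one ortho position of that phenyl ring bears a trifluoromethoxy group, attached through its oxygen. N3 and N9 are adjacent in the ring and carry no substituent. With both ring bonds cut, N3 and N9 leave as a separate molecule of dinitrogen, the two atoms joined by a triple bond. The other product is an open chain running C5, N6, N4, in which C5-N6 is drawn as a triple bond. N6 bears a formal positive charge and N4 a formal negative charge, and the chain as a whole is neutral. C5 now has only N6 and the phenyl ring as neighbours.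

For this reaction's class there is a card (a summary in numbers, counted over reactions of one class), made from 35 reactions that we computed ourselves; as drawn, each is a loss of dinitrogen from a 2-substituted tetrazole to a nitrile imine; all of them start from a 2-methyl-5-phenyltetrazole with a group in the ortho position. A barrier counts from the minimum at the reactant end of the path; all energies are electronic, at ωB97M-V/def2-TZVP//B3LYP-D3(BJ)/def2-SVP in the gas phase. On the card the middle eight tenths of the barriers run from 49.3 kcal/mol to 51.1 kcal/mol, around a median of 50.4 kcal/mol. The card checks itself: one member is left out and estimated by the median of the rest, and so each in turn; the mean miss is 0.6 kcal/mol, and for 100% of the members the estimate comes within two kcal/mol. The other members' median gives this reaction 50.4 kcal/mol. The calculation on this reaction itself puts the barrier at 51.1 kcal/mol. This barrier lies at the upper edge of the span in which eight of ten of the card's barriers lie, within 0.1 kcal/mol of that end. The estimate is 0.7 kcal/mol too low; this miss is about as large as the card's mean error, 0.6 kcal/mol. At the saddle point, the card has C5-N9 between 1.79 Å and 1.83 Å in eight of ten reactions and estimates 1.81 Å; calculated: 1.82 Å; the card has N4-N3 between 2.10 Å and 2.16 Å in eight of ten reactions and estimates 2.13 Å; calculated: 2.16 Å.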